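Two groups stand next to the reacting atoms in the reaction as drawn, a trifluoromethyl group and a cyclopropyl ring: `FC(F)(F)/[CH:9]=[CH:4]/[CH:1]=[CH2:8].C1CC1[CH:7]=[O:5]>>FC(F)(F)[C@@H:9]1[CH:4]=[CH:1][CH2:8][O:5][C@@H:7]1C1CC1`. As drawn, from left to right, this step is a hetero-Diels-Alder reaction of a diene with a heterodienophile. The diene `[CH2:8]=[CH:1]/[CH:4]=[CH:9]/C(F)(F)F` is a chain of four carbons, C9, C4, C1 and C8, with one double bond between C9 and C4 and another between C1 and C8. Its C9 end carries the trifluoromethyl group and one hydrogen, and C8 is a methylene end. The heterodienophile `[O:5]=[CH:7]C1CC1` is an aldehyde: its carbonyl carbon C7 bears one hydrogen and the cyclopropyl ring, and O5 is its carbonyl oxygen. Two bonds form. C9-C7 forms between the two carbons that carry the groups, and C8-O5 forms between the methylene end and the oxygen. C7-O5 drops to a single bond, C9-C4 drops to a single bond, and C1-C8 drops to a single bond, and C4-C1 rises to a double bond. At the saddle point the reacting atoms form a ring of six atoms, endo with the cyclopropyl group as the reference. New in the product `FC(F)(F)[C@@H:9]1[CH:4]=[CH:1][CH2:8][O:5][C@@H:7]1C1CC1` is a ring closed through O5, in which C9 bears the trifluoromethyl group and C7 the cyclopropyl ring, each with one hydrogen, and each is a stereocentre. In this class two molecules meet at the saddle point; its barriers here are measured from the separated molecules, at B3LYP-D3(BJ)/def2-SVP, on that level's own geometries and harmonic frequencies, each gas ideal at 1 atm, 298.15 K. Zero-point energy, thermal enthalpy and entropy all change on the way up; the first two changes, and minus the temperature times the third, make the electronic barrier a free energy of activation. In free energy the barrier of this step reads 37.8 kcal/mol, in electronic energy 21.7 kcal/mol: they differ by the correction, +16.1 kcal/mol. +15.2 kcal/mol is the entropy term by itself: where two molecules moved and turned freely, one unit does so at the saddle point, and the rest has become vibration. 630 steps counted for the class: a median correction of +15.1 kcal/mol, four in five between +14.2 kcal/mol and +15.9 kcal/mol; this step's correction lies over that range. With only the electronic barrier of a further step in hand: add 15.1 kcal/mol, keep 0.9 kcal/mol as margin; at least four of five counted steps lay inside. This step's own sum, 36.8 kcal/mol, misses the computed 37.8 kcal/mol by 1.0 kcal/mol: outside the margin.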